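Start with the groups at the reacting atoms in `N[O:6][CH3:5].C[C:1](C)=[CH2:2]>>C[C:1](C)([CH2:2][O:6]N)[CH3:5]`. One molecule is methoxyamine, whose O6 carries the methyl carbon C5 on one side and an amino group on the other. The other is isobutene, whose C1 carries two methyl groups and no hydrogen, while C2 is a methylene end with two hydrogens and no further group. This step is classed by the bonds that change in it: a carbon-carbon bond forms, a carbon-oxygen bond forms, a carbon-oxygen bond breaks and a carbon-carbon double bond becomes a single bond; the other members are steps that start from two molecules, taken from a public data set and computed anew, that share this pattern. Membership goes by the changing bonds and by which of them share an atom, not by what else the molecules bear; the largest member has 10 non-hydrogen atoms. Which atoms meet which? Read across the arrow: C5 ends up on C1, the alkene carbon with the two methyl groups, and O6 ends up on C2, the methylene end. The C5-C1 bond forms, the O6-C2 bond forms, the C5-O6 bond breaks, and C1-C2 drops to a single bond. How many atoms take part at the saddle point? Four: there the reacting atoms C1, C2, O6 and C5 form a ring of four atoms. And what is new in the product, `C[C:1](C)([CH3:5])[CH2:2][O:6]N`? C1 now bears three methyl groups and C2, while O6 now bears C2 and the amino group. Counted from the separated molecules: electronic energies, gas phase, geometries from B3LYP-D3(BJ)/def2-SVP throughout. This step's barrier is 71.1 kcal/mol at B3LYP-D3(BJ)/def2-SVP and 78.8 kcal/mol at ωB97M-V/def2-TZVP: it moves by +7.7 kcal/mol. For that change the class's median is +5.3 kcal/mol over 179 steps computed alike; eight of ten lie between +2.7 kcal/mol and +9.2 kcal/mol; this step lies inside that span. Add the class's median to a barrier at B3LYP-D3(BJ)/def2-SVP: in eight of ten or more of these steps the sum lay within 3.9 kcal/mol of the barrier at ωB97M-V/def2-TZVP; on a next step of the class allow for as much. This step's own barriers, 71.1 kcal/mol at B3LYP-D3(BJ)/def2-SVP and 78.8 kcal/mol at ωB97M-V/def2-TZVP, differ by 7.7 kcal/mol; the class's median added gives a sum of 76.4 kcal/mol, 2.4 kcal/mol away: within the allowance. This step belongs to the 179 steps counted.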